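`CC(C)[C:9]#[N+:1][O-:6].CO/[CH:7]=[CH:3]/C>>CO[C@@H:7]1[O:6][N:1]=[C:9](C(C)C)[C@H:3]1C`

`CC(C)[C:9]#[N+:1][O-:6].C/[CH:3]=[CH:7]/C>>CC(C)[C:9]1=[N:1][O:6][C@H:7](C)[C@H:3]1C`

One class holds both reactions shown: taken from left to right as drawn, either one is a 1,3-dipolar cycloaddition of a nitrile oxide to an alkene.

Both members share one left-hand molecule, the nitrile oxide `CC(C)[C:9]#[N+:1][O-:6]`: an isopropyl group on C9, a triple bond C9-N1, and O6 bound to N1, with a formal positive charge on N1 and a formal negative charge on O6. The second left-hand molecule in each is an alkene with the double bond C3-C7 and a methyl group on C3: `C/[CH:3]=[CH:7]/OC` in the methoxy member, `C/[CH:3]=[CH:7]/C` in the methyl member. The right-hand side of each is one molecule with a five-membered ring of C3, C7, O6, N1 and C9: `CO[C@@H:7]1[O:6][N:1]=[C:9](C(C)C)[C@H:3]1C` in the methoxy member, `CC(C)[C:9]1=[N:1][O:6][C@H:7](C)[C@H:3]1C` in the methyl member. Two bonds stand on the right-hand side that the left-hand side lacks: C9-C3 and O6-C7. C3-C7 drops to a single bond. C9-N1 is a double bond on the right-hand side, and its triple bond is gone. The formal charges on N1 and O6 are gone as well. The one group that is changed is the substituent on C7: a methoxy group in the methoxy member, bound through its oxygen atom, and a methyl group in the methyl member. On both sides it sits directly on C7, an atom whose bonds change: on the left-hand side an alkene carbon bound to C3, on the right-hand side a ring carbon bound to C3 and O6.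

Structures are not part of the comparison: reactants and products are those optimised at B3LYP-D3(BJ)/def2-SVP for both levels; a difference of 1.0 kcal/mol or less is too close to call; above that, the lower reaction energy is the more negative or less positive one; either member's reaction energy is a difference between the separate, relaxed molecules of the two sides: right-hand side less left-hand side; neither the kind of energy nor the medium changes: each number is an electronic reaction energy in the gas phase.

For the reaction energy at B3LYP-D3(BJ)/def2-SVP the calculation returns -46.5 kcal/mol for the methoxy member and -43.2 kcal/mol for the methyl member, so that the methoxy member lies 3.3 kcal/mol lower.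

The methoxy member has a reaction energy of -41.7 kcal/mol at B3LYP-D3(BJ)/def2-TZVP, the methyl member one of -38.4 kcal/mol; the difference comes to 3.3 kcal/mol, and the lower value belongs to the methoxy member.

Subtracting the methoxy member's reaction energy from the methyl member's gives the energy of a formal exchange: the methyl member's reaction forwards, the methoxy member's backwards.

As the level changes, the methoxy member's reaction energy shifts by +4.8 kcal/mol, the methyl member's by +4.8 kcal/mol: the difference stays at +3.3 kcal/mol, the same to the tenth.

In this class, where 865 pairs of 961 reactions are counted, signs aside, the median is 4.4 kcal/mol for a reaction energy's shift and 0.5 kcal/mol for a difference's change, and 0.9 kcal/mol bounds the change in eight pairs out of ten; a lower member is named at B3LYP-D3(BJ)/def2-SVP in 624 pairs; at B3LYP-D3(BJ)/def2-TZVP that member stays lower in 541, gives way in none, and the call is too close in 83; this pair is part of that count.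

For one more pair from the class, the difference at B3LYP-D3(BJ)/def2-SVP serves as the estimate at B3LYP-D3(BJ)/def2-TZVP, to within 0.9 kcal/mol eight times out of ten; the lower member stays the lower in 541 of 624 pairs that can be ranked; one reaction energy alone shifts by 4.4 kcal/mol in the median, at least double the 0.5 kcal/mol of a difference; the accuracy of either level is not what these counts test.

In this pair the difference is the same to the tenth at both settings, within the rule's 0.9 kcal/mol; the ranking is the same both times: the methoxy member lies lower at B3LYP-D3(BJ)/def2-SVP and at B3LYP-D3(BJ)/def2-TZVP.

How often such an estimate holds was counted on some computed cases of the class; for further cases it may hold less often.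

On the same geometries the more reliable ωB97M-V/def2-TZVP gives reaction energies of -53.6 kcal/mol for the methoxy member and -49.5 kcal/mol for the methyl member.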